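Two bonds have to be made in `Br[C:5]([CH:3]=[CH2:6])=[CH2:8].c1ccc(CC[CH:7]=[O:2])cc1>>Br[C:5]1=[CH:3][CH2:6][O:2][C@H:7](CCc2ccccc2)[CH2:8]1`: C8-C7 and C6-O2. C8 is the methylene end attached to the bromine-bearing C5, and it bonds to the carbonyl carbon C7. C6 is the other methylene end, and it bonds to the carbonyl oxygen O2. C7-O2 drops to a single bond, C8-C5 drops to a single bond, C3-C6 drops to a single bond, and C5-C3 rises to a double bond. The product is a six-membered ring of C5, C3, C6, O2, C7 and C8, with the bromine on C5 and the chain ending in the phenyl ring on C7. The step drawn here, read from left to right, is a hetero-Diels-Alder reaction of a diene with a heterodienophile.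

At the saddle point the reacting atoms form a ring of six atoms, and the shape is endo. This saddle point and the minima on both sides were optimised at B3LYP-D3(BJ)/def2-SVP in the gas phase; every other level named here is a single point on those optimised structures. How high does the saddle point lie above the separated molecules, and how far does that number differ from level to level? What energy separates the two sides of the reaction at each level?

What follows is electronic energy at B3LYP-D3(BJ)/def2-SVP in the gas phase, with each barrier counted from the separated molecules, wherever nothing else is named. The first change concerns the basis set: in electronic energy in the gas phase, the change from B3LYP-D3(BJ)/def2-SVP to B3LYP-D3(BJ)/def2-TZVP//B3LYP-D3(BJ)/def2-SVP raises the barrier, counted from the separated molecules, by 3.8 kcal/mol. Next comes a change of both functional and basis set: in electronic energy in the gas phase, the change from B3LYP-D3(BJ)/def2-SVP to M06-2X/6-31G(d)//B3LYP-D3(BJ)/def2-SVP raises the barrier, counted from the separated molecules, by 2.5 kcal/mol. Both change again in the following case: in electronic energy in the gas phase, the change from B3LYP-D3(BJ)/def2-SVP to M06-2X/def2-TZVP//B3LYP-D3(BJ)/def2-SVP raises the barrier, counted from the separated molecules, by 6.0 kcal/mol. The last case changes both as well: in electronic energy in the gas phase, the change from B3LYP-D3(BJ)/def2-SVP to ωB97M-V/def2-TZVP//B3LYP-D3(BJ)/def2-SVP raises the barrier, counted from the separated molecules, by 5.9 kcal/mol. Turning to the height of the saddle point itself, keeping the structures of the saddle point and of the minima on both sides as B3LYP-D3(BJ)/def2-SVP gave them, the barrier in electronic energy above the separated molecules in the gas phase is 19.3 kcal/mol at B3LYP-D3(BJ)/def2-SVP, 23.1 kcal/mol at B3LYP-D3(BJ)/def2-TZVP, 21.8 kcal/mol at M06-2X/6-31G(d), 25.3 kcal/mol at M06-2X/def2-TZVP and 25.2 kcal/mol at ωB97M-V/def2-TZVP.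

Now the two sides of the reaction, ring against open partners, in the order used for the barriers. The calculation opens with a reaction energy that comes to -29.7 kcal/mol between the separate, relaxed molecules of the two sides, in electronic energy at B3LYP-D3(BJ)/def2-SVP in the gas phase. The next entry is a reaction energy that comes to -22.7 kcal/mol between the separate, relaxed molecules of the two sides, in electronic energy at B3LYP-D3(BJ)/def2-TZVP//B3LYP-D3(BJ)/def2-SVP in the gas phase. Then comes a reaction energy that comes to -36.1 kcal/mol between the separate, relaxed molecules of the two sides, in electronic energy at M06-2X/6-31G(d)//B3LYP-D3(BJ)/def2-SVP in the gas phase. The fourth entry is a reaction energy that comes to -30.2 kcal/mol between the separate, relaxed molecules of the two sides, in electronic energy at M06-2X/def2-TZVP//B3LYP-D3(BJ)/def2-SVP in the gas phase. The series closes with a reaction energy that comes to -30.0 kcal/mol between the separate, relaxed molecules of the two sides, in electronic energy at ωB97M-V/def2-TZVP//B3LYP-D3(BJ)/def2-SVP in the gas phase.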